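`C[C@H]1C[C:9](=[O:5])[C@@H]2O[C@@]1(C)OC2(C)C.[FeH2:1]<-1<-2(<-[P:4](C(C)C)(CC[NH:7]1CC[P:8]2(C(C)C)C(C)C)C(C)C)<-[C-]#[O+]`

On both sides of this step we see the same bicyclic ketal skeleton, with its ring oxygens and its methyl groups, and H1a stays on Fe1 throughout. Let us put the whole step on the board: `C[C@H]1C[C:9](=[O:5])[C@@H]2O[C@@]1(C)OC2(C)C.[FeH2:1]<-1<-2(<-[P:4](C(C)C)(CC[NH:7]1CC[P:8]2(C(C)C)C(C)C)C(C)C)<-[C-]#[O+]>>C[C@H]1C[C@@H:9]([O-:5])[C@@H]2O[C@@]1(C)OC2(C)C.[FeH+:1]<-1<-2(<-[C-]#[O+])<-[P:8](CC[NH:7]1CC[P:4]2(C(C)C)C(C)C)(C(C)C)C(C)C`. The change drawn is a hydride transfer from iron to a carbonyl carbon, which gives an ion pair. In the starting complex Fe1 bears carbon monoxide and an amine pincer with two diisopropylphosphino arms. P4 and P8 are the phosphorus atoms of those arms, and N7 is the amine nitrogen between them, carrying H7. Behind both geometries and energies stands a neural network potential named OrbMol v2. H1a and H1b both sit on Fe1 in the drawn start, and the partner is a ketone, with O5 on C9 and C9 in a ring of the ketal, beside a methylene carbon. By the drawing, C9-H1b forms, and Fe1-H1b breaks. In the drawn end C9 carries O5 as an alkoxide and has become a stereocentre, and Fe1 carries a positive charge.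

The drawing leaves several things open. What spin do we assign? Do the partners begin apart or together? How far has H1b travelled at the saddle, and what does H7 do meanwhile? Does the iron keep its phosphorus atoms and H1a as the hydride leaves? Once the former H1b sits on C9, has it left Fe1, and do the ions part? What does the passage cost?

All three points were computed with paired spins, as a singlet. At the start the two drawn molecules form a single complex. Bond lengths at the start and the end are left out, as too few were checked. Now we watch the hydrogen in flight. At the saddle point C9-H1b reads 1.66 Å, and Fe1-H1b is 1.67 Å in the transition state. At the transition state O5···H7 measures 1.82 Å, and N7-H7 is 1.03 Å in the transition structure. O5-C9 comes to 1.25 Å in the transition structure. At the saddle point Fe1-H1a measures 1.54 Å. At the saddle point Fe1-P8 is 2.23 Å, and Fe1-P4 measures 2.22 Å in the transition structure. The drawing omits it, but at the end H1b is still held by Fe1 as well. At the end H7 is still on N7 and holds O5, and the two ions lie together as a pair.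

Now we turn to the energies. OrbMol v2 approximates ωB97M-V/def2-TZVPD, and a small network trained at this level on like steps corrected its electronic energies. Electronic energies include no zero-point energy, and a hydrogen moves in this step. The scale is gas-phase electronic energy, from the first minimum. The step asks for a climb of 7.1 kcal/mol to the saddle point. The barrier starts from a single arrangement and conformer of the partners, and a lower one may exist. The end lies 2.1 kcal/mol above the start, and from there the ion pair faces a return barrier of 5.0 kcal/mol. We close by marking the frame of the board. This is one step of the cycle, from a complex taken as formed.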